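Notes to self on `C=CC[N+:5](=[CH2:8])[O-:6].[CH:3]#[CH:2]>>C=CC[N:5]1[CH2:8][CH:3]=[CH:2][O:6]1`. Start with what is drawn. In `C=CC[N+:5](=[CH2:8])[O-:6]` the nitrogen N5 carries a formal positive charge, the oxygen O6 a formal negative one, and C8 is an unsubstituted methylene end, double-bonded to N5. The third group on N5 is an allyl chain; its own double bond stands outside the reacting atoms and comes through untouched. The partner `[CH:3]#[CH:2]` is as plain as it gets: C3 and C2 each carry a single hydrogen, joined by a triple bond, and the two ends are alike.

The product `C=CC[N:5]1[CH2:8][CH:3]=[CH:2][O:6]1` is a ring of five atoms as drawn: N5, C8, C3, C2, O6. Two bonds form, C8-C3 and O6-C2. C8-N5 drops to a single bond, and the triple bond between the two alkyne carbons is drawn as a double bond in the product. The formal charges on N5 and O6 are gone. At the saddle point the reacting atoms form a ring of five atoms.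

Bookkeeping on method, worth keeping straight for later. The saddle point and the minima on both sides were optimised at B3LYP-D3(BJ)/def2-SVP, in the gas phase. Every other level below is a single point on those geometries. Convention for these notes: unless something else is named, an energy here is an electronic energy at B3LYP-D3(BJ)/def2-SVP in the gas phase, and a barrier is counted from the separated molecules.

Questions I want answered. How high is the barrier at the geometry's own level? What does each of the other levels give for the same saddle point? How does each differ from the geometry's own level, and which way?

Barriers come before anything else. At the geometry's own level the calculation finds an 8.3 kcal/mol barrier in electronic energy above the separated molecules at B3LYP-D3(BJ)/def2-SVP in the gas phase. Next in my order of levels comes a 12.6 kcal/mol barrier in electronic energy above the separated molecules at M06-2X/6-311+G(d,p)//B3LYP-D3(BJ)/def2-SVP in the gas phase. With the other basis set the same saddle point has a 13.7 kcal/mol barrier in electronic energy above the separated molecules at M06-2X/def2-TZVP//B3LYP-D3(BJ)/def2-SVP in the gas phase. The remaining level yields a 10.8 kcal/mol barrier in electronic energy above the separated molecules at ωB97X-D/def2-SVP//B3LYP-D3(BJ)/def2-SVP in the gas phase.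

Now the reaction energies, same order of levels. The ring closure comes with a reaction energy in electronic energy between the separate, relaxed molecules of the two sides at B3LYP-D3(BJ)/def2-SVP in the gas phase that comes to -52.2 kcal/mol. The second entry is a reaction energy in electronic energy between the separate, relaxed molecules of the two sides at M06-2X/6-311+G(d,p)//B3LYP-D3(BJ)/def2-SVP in the gas phase that comes to -51.2 kcal/mol. Then there is a reaction energy in electronic energy between the separate, relaxed molecules of the two sides at M06-2X/def2-TZVP//B3LYP-D3(BJ)/def2-SVP in the gas phase that comes to -50.8 kcal/mol. To finish this set, I note a reaction energy in electronic energy between the separate, relaxed molecules of the two sides at ωB97X-D/def2-SVP//B3LYP-D3(BJ)/def2-SVP in the gas phase that comes to -57.3 kcal/mol.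

Finally the shifts in the barrier against the geometry's own level, again in that order. In electronic energy in the gas phase, the change from B3LYP-D3(BJ)/def2-SVP to M06-2X/6-311+G(d,p)//B3LYP-D3(BJ)/def2-SVP raises the barrier, counted from the separated molecules, by 4.3 kcal/mol. In electronic energy in the gas phase, the change from B3LYP-D3(BJ)/def2-SVP to M06-2X/def2-TZVP//B3LYP-D3(BJ)/def2-SVP raises the barrier, counted from the separated molecules, by 5.4 kcal/mol. In electronic energy in the gas phase, the change from B3LYP-D3(BJ)/def2-SVP to ωB97X-D/def2-SVP//B3LYP-D3(BJ)/def2-SVP raises the barrier, counted from the separated molecules, by 2.5 kcal/mol.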